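Which groups sit on the reacting atoms? The reaction as drawn is `Brc1ccc([C:9](c2ccc(Br)cc2)=[O+:4][O-:1])cc1.[NH3:7]>>Brc1ccc([C:9](c2ccc(Br)cc2)([O:4][OH:1])[NH2:7])cc1`. As drawn, from left to right, this step is an addition of an N-H bond across a carbonyl oxide.

What are the two molecules on the left? One is the carbonyl oxide. Its carbon, C9, bears two phenyl rings, each with a bromine atom para to C9, and a double bond to O4. O4 carries a formal positive charge and is bonded to the terminal oxygen O1, which carries a formal negative charge. The other molecule is ammonia, whose nitrogen N7 holds three hydrogens, H7 among them.

What stands on the right? There is one neutral molecule, and it contains every atom of both partners. C9 has four single bonds: to the two rings, to N7 and to O4. N7 is an amino group with two hydrogens. O4 and O1 form a hydroperoxy group, with the former H7 on O1 at its end.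

Which bonds are new, and which are gone? Two bonds form. C9-N7 forms between the nitrogen of ammonia and the carbon of the carbonyl oxide, and O1-H7 forms at the terminal oxygen. N7-H7 breaks, as H7 passes from N7 to O1. C9-O4 drops to a single bond.

Where do the two parts of the added bond end up? The chain C9, O4, O1 has three atoms, with N7 on one end and H7 on the other. The two rings on C9 are identical, so C9 is no stereocentre in the product.

One set of geometries, optimised at B3LYP-D3(BJ)/def2-SVP, serves both levels; the comparison is of electronic energies in the gas phase; reaction energies are differences between the separate, relaxed molecules of the two sides. This step's reaction energy is -35.5 kcal/mol at B3LYP/def2-SVP and -40.5 kcal/mol at B3LYP-D3(BJ)/def2-SVP; the shift is -5.0 kcal/mol. In this class, with 41 steps counted, the shift has its median at -6.8 kcal/mol; -8.6 kcal/mol to -5.0 kcal/mol holds eight of ten; this step is among those counted and lies at the upper end of that span. On a further step of the class, take 6.8 kcal/mol off the value at B3LYP/def2-SVP, and the result estimates that step's reaction energy at B3LYP-D3(BJ)/def2-SVP, usually to within 1.8 kcal/mol (how far that span reaches from its median); the margin is on the shift between the two levels alone, not on how accurate either level is. This step by the rule: -35.5 kcal/mol less 6.8 kcal/mol comes to -42.3 kcal/mol; the value computed at B3LYP-D3(BJ)/def2-SVP is -40.5 kcal/mol; the difference, 1.8 kcal/mol, is inside the margin; taken over unchanged, the value at B3LYP/def2-SVP would lie 5.0 kcal/mol from the one at B3LYP-D3(BJ)/def2-SVP.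

How often such an estimate holds was counted on some computed cases of the class; for further cases it may hold less often.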